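`CCOC(=O)[C:6]1=[CH:7][C:4](=O)[C:2](=[O:8])[O:9]1`

The reactant is a five-membered ring holding one oxygen. In it, C2 carries the exocyclic oxygen O8 and stands between the ring oxygen O9 and the ketone carbon C4, so two carbonyl carbons lie side by side. C6 bears the ethyl ester group and is double-bonded to C7. The reaction as drawn is `CCOC(=O)[C:6]1=[CH:7][C:4](=O)[C:2](=[O:8])[O:9]1>>CCOC(=O)[C:6]([CH:7]=[C:4]=O)=[O:9].[C-:2]#[O+:8]`. The step drawn here, read from left to right, is a loss of carbon monoxide from a furan-2,3-dione to an alpha-oxoketene.

Two bonds break as drawn, O9-C2 and C2-C4, and C2 departs with O8 alone. C2-O8 rises to a triple bond, and in the remaining fragment, O9-C6 rises to a double bond, C7-C6 drops to a single bond and C4-C7 rises to a double bond.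

The forecaster reasoned that a ring built almost entirely of trigonal carbonyl-like carbons and the stable triple bond of carbon monoxide would push the step forward. It reasoned that two sigma bonds would be lost for pi bonding alone, and that conjugation with the ester group should lower the product somewhat. The forecaster concluded that the reaction energy would be positive in electronic energy. The forecaster reasoned that the barrier would be the price of breaking two bonds to a single departing carbon while the ring opens.

What follows is electronic energy at ωB97M-V/def2-TZVP on geometries from B3LYP-D3(BJ)/def2-SVP in the gas phase wherever nothing else is named, with each barrier counted from the reactant at its lowest located minimum. The calculation arrives at a 25.7 kcal/mol barrier in electronic energy above the reactant at its lowest located minimum at ωB97M-V/def2-TZVP//B3LYP-D3(BJ)/def2-SVP in the gas phase. The blind forecast of 31.0 kcal/mol for the barrier in electronic energy above the reactant at its lowest located minimum at ωB97M-V/def2-TZVP//B3LYP-D3(BJ)/def2-SVP in the gas phase came out 5.3 kcal/mol too high.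

With the zero-point term included, the saddle point stands at a 23.1 kcal/mol barrier in electronic energy with zero-point energy above the reactant at its lowest located minimum at ωB97M-V/def2-TZVP//B3LYP-D3(BJ)/def2-SVP in the gas phase. Enthalpy comes next, with a 23.7 kcal/mol barrier in enthalpy above the reactant at its lowest located minimum at ωB97M-V/def2-TZVP//B3LYP-D3(BJ)/def2-SVP in the gas phase. The free energy appears as a 22.1 kcal/mol barrier in free energy (harmonic, 1 atm) above the reactant at its lowest located minimum at ωB97M-V/def2-TZVP//B3LYP-D3(BJ)/def2-SVP in the gas phase. Treating the low modes after Grimme gives a 22.3 kcal/mol barrier in free energy (low modes after Grimme, 1 atm) above the reactant at its lowest located minimum at ωB97M-V/def2-TZVP//B3LYP-D3(BJ)/def2-SVP in the gas phase.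

The standard state of a free energy for dissolved species is the fixed reference concentration at which each species is counted. Referred to that state, the harmonic treatment stands at a 22.1 kcal/mol barrier in free energy (harmonic, 1 M) above the reactant at its lowest located minimum at ωB97M-V/def2-TZVP//B3LYP-D3(BJ)/def2-SVP in the gas phase. The treatment after Grimme stands at a 22.3 kcal/mol barrier in free energy (low modes after Grimme, 1 M) above the reactant at its lowest located minimum at ωB97M-V/def2-TZVP//B3LYP-D3(BJ)/def2-SVP in the gas phase.

Another starting point for the count is the minimum at the reactant end of the path, and from there the calculation has a 25.7 kcal/mol barrier in electronic energy above the minimum at the reactant end of the path at ωB97M-V/def2-TZVP//B3LYP-D3(BJ)/def2-SVP in the gas phase.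

What remains is where the step leads. The path ends with a reaction energy in electronic energy between the minima at the two ends of the path at B3LYP-D3(BJ)/def2-SVP in the gas phase that comes to 14.7 kcal/mol. The same ends also carry a reaction energy in electronic energy between the minima at the two ends of the path at ωB97M-V/def2-TZVP//B3LYP-D3(BJ)/def2-SVP in the gas phase that comes to 9.1 kcal/mol. The two sides show a reaction energy in electronic energy between the separate, relaxed molecules of the two sides at ωB97M-V/def2-TZVP//B3LYP-D3(BJ)/def2-SVP in the gas phase that comes to 8.8 kcal/mol. The blind forecast of 6.0 kcal/mol for the reaction energy in electronic energy between the separate, relaxed molecules of the two sides at ωB97M-V/def2-TZVP//B3LYP-D3(BJ)/def2-SVP in the gas phase came out 2.8 kcal/mol too low.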